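Student: When somebody quotes the barrier of this cycloaddition, which number do they mean?

Tutor: Let us begin with the two molecules as drawn. The diene `C/[CH:6]=[CH:8]/[CH:2]=[CH:4]/Cl` carries a methyl group on C6 and a chlorine atom on C4, the two ends of its chain. The alkene `O=C(C(F)(F)F)[CH:1]=[CH2:9]` has a trifluoroacetyl group on C1, while C9 is a plain methylene end. In the product `C[C@@H:6]1[CH:8]=[CH:2][C@H:4](Cl)[CH2:9][C@H:1]1C(=O)C(F)(F)F` a six-membered ring has closed. C6-C1 forms and C4-C9 forms. C6-C8, C2-C4 and C1-C9 each drop to a single bond, and C8-C2 rises to a double bond. At the saddle point the reacting atoms form a ring of six atoms, with the diene s-cis and the approach exo.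

That much the structures tell us. Two questions stay open. From which starting point is the climb counted? And how does the number depend on the level of theory, once the geometries are kept as they are?

A convention comes before any number: what follows is electronic energy at ωB97M-V/def2-TZVP on geometries from B3LYP-D3(BJ)/def2-SVP in the gas phase wherever nothing else is named, with each barrier counted from the separated molecules. For this saddle point the calculation finds a barrier in electronic energy above the separated molecules at ωB97M-V/def2-TZVP//B3LYP-D3(BJ)/def2-SVP in the gas phase that comes to 14.7 kcal/mol.

Now the starting point. What does the same saddle point give from the other zero? The optimised structures yield a barrier in electronic energy above the complex of the two partners at ωB97M-V/def2-TZVP//B3LYP-D3(BJ)/def2-SVP in the gas phase that comes to 18.0 kcal/mol. How far apart do the two zeros lie at the level of the geometry itself? There, counted from the complex of the two partners the barrier in electronic energy at B3LYP-D3(BJ)/def2-SVP in the gas phase is 6.6 kcal/mol higher than counted from the separated molecules. The depth of the complex is no sharp number here: in a double-zeta basis close partners borrow each other's basis functions, and that lowers both the complex and the transition state by a few kcal/mol against the separated molecules.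

Next the level of theory. Here, with the saddle point and the minima on both sides kept as optimised at B3LYP-D3(BJ)/def2-SVP, the barrier in electronic energy above the separated molecules in the gas phase comes to 6.1 kcal/mol at B3LYP-D3(BJ)/def2-SVP, 13.9 kcal/mol at M06-2X/def2-TZVP, 8.5 kcal/mol at PBE0-D3(BJ)/def2-TZVP, 15.2 kcal/mol at ωB97X-D/def2-TZVP and 14.7 kcal/mol at ωB97M-V/def2-TZVP. Each of these can also be set against the geometry's own level. To take them in turn, in electronic energy in the gas phase, the change from B3LYP-D3(BJ)/def2-SVP to PBE0-D3(BJ)/def2-TZVP//B3LYP-D3(BJ)/def2-SVP raises the barrier, counted from the separated molecules, by 2.4 kcal/mol. Likewise, in electronic energy in the gas phase, the change from B3LYP-D3(BJ)/def2-SVP to M06-2X/def2-TZVP//B3LYP-D3(BJ)/def2-SVP raises the barrier, counted from the separated molecules, by 7.7 kcal/mol. Finally, in electronic energy in the gas phase, the change from B3LYP-D3(BJ)/def2-SVP to ωB97X-D/def2-TZVP//B3LYP-D3(BJ)/def2-SVP raises the barrier, counted from the separated molecules, by 9.0 kcal/mol.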